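`N#C[C:5]#[N+:7][O-:2].COC(=O)[C:9](Br)=[CH2:8]`

Notes to self on what I mean when I write down a barrier for this cycloaddition.

The ring in which the bonds change has five atoms: O2, N7, C5, C8 and C9. Three of them come from `N#C[C:5]#[N+:7][O-:2]`, where C5 carries the cyano group and O2 holds the formal negative charge next to the positive N7. The other two come from `COC(=O)[C:9](Br)=[CH2:8]`: C8 is the methylene end, and C9 bears both the bromine and the ester group. C5-C8 forms and O2-C9 forms, which gives `COC(=O)[C@@:9]1(Br)[O:2][N:7]=[C:5](C#N)[CH2:8]1`. The triple bond C5-N7 drops to a double bond, and C8-C9 drops to a single bond.

There is one saddle point. How high is it, and how does the answer depend on the kind of energy, the level and the medium that I quote?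

Convention for these notes: the level is ωB97M-V/def2-TZVP//B3LYP-D3(BJ)/def2-SVP in the gas phase and the energies are given in electronic energy, unless something else is named; a barrier is counted from the separated molecules. In that convention the calculation finds a barrier in electronic energy above the separated molecules at ωB97M-V/def2-TZVP//B3LYP-D3(BJ)/def2-SVP in the gas phase that comes to 11.6 kcal/mol.

Now the kinds of energy. With the vibrational ground state included I get a barrier in electronic energy with zero-point energy above the separated molecules at ωB97M-V/def2-TZVP//B3LYP-D3(BJ)/def2-SVP in the gas phase that comes to 11.7 kcal/mol. Next comes a barrier in enthalpy above the separated molecules at ωB97M-V/def2-TZVP//B3LYP-D3(BJ)/def2-SVP in the gas phase that comes to 11.3 kcal/mol. The free energy is the next entry, namely a barrier in free energy (harmonic, 1 atm) above the separated molecules at ωB97M-V/def2-TZVP//B3LYP-D3(BJ)/def2-SVP in the gas phase that comes to 22.7 kcal/mol. For the correction itself, going from electronic energy to free energy (harmonic, 1 atm) at B3LYP-D3(BJ)/def2-SVP in the gas phase raises the barrier, counted from the separated molecules, by 11.1 kcal/mol. Treating the soft vibrations differently leads to a barrier in free energy (low modes after Grimme, 1 atm) above the separated molecules at ωB97M-V/def2-TZVP//B3LYP-D3(BJ)/def2-SVP in the gas phase that comes to 23.4 kcal/mol.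

The standard state of a free energy for a dissolved species is a fixed reference concentration of one mole per litre for every solute, in place of a reference pressure. On that basis the harmonic value is a barrier in free energy (harmonic, 1 M) above the separated molecules at ωB97M-V/def2-TZVP//B3LYP-D3(BJ)/def2-SVP in the gas phase that comes to 20.8 kcal/mol, and its counterpart is a barrier in free energy (low modes after Grimme, 1 M) above the separated molecules at ωB97M-V/def2-TZVP//B3LYP-D3(BJ)/def2-SVP in the gas phase that comes to 21.5 kcal/mol.

Then the levels, same geometries throughout: with the saddle point and the minima on both sides kept as optimised at B3LYP-D3(BJ)/def2-SVP, the barrier in electronic energy above the separated molecules in the gas phase comes to 7.8 kcal/mol at B3LYP-D3(BJ)/def2-SVP, 11.3 kcal/mol at M06-2X/6-31G(d), 7.9 kcal/mol at PBE0-D3(BJ)/def2-SVP and 11.6 kcal/mol at ωB97M-V/def2-TZVP. Against the geometry's own level, going from B3LYP-D3(BJ)/def2-SVP to M06-2X/6-31G(d)//B3LYP-D3(BJ)/def2-SVP, in electronic energy in the gas phase, raises the barrier, counted from the separated molecules, by 3.6 kcal/mol. Likewise, going from B3LYP-D3(BJ)/def2-SVP to PBE0-D3(BJ)/def2-SVP//B3LYP-D3(BJ)/def2-SVP, in electronic energy in the gas phase, moves the barrier, counted from the separated molecules, by 0.2 kcal/mol, which counts as about the same.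

Finally the media. For acetonitrile, going from the gas phase to a conductor-like polarizable continuum model of acetonitrile at B3LYP-D3(BJ)/def2-SVP, in electronic energy, moves the barrier, counted from the separated molecules, by 0.9 kcal/mol, which counts as about the same, and going from the gas phase to the SMD (solvation model based on density) continuum model of acetonitrile at B3LYP-D3(BJ)/def2-SVP, in electronic energy, moves the barrier, counted from the separated molecules, by 0.3 kcal/mol, which counts as about the same. For toluene, going from the gas phase to a conductor-like polarizable continuum model of toluene at B3LYP-D3(BJ)/def2-SVP, in electronic energy, moves the barrier, counted from the separated molecules, by 0.5 kcal/mol, which counts as about the same, and going from the gas phase to the SMD (solvation model based on density) continuum model of toluene at B3LYP-D3(BJ)/def2-SVP, in electronic energy, moves the barrier, counted from the separated molecules, by 0.8 kcal/mol, which counts as about the same.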